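`O=[C:6]1[CH2:1][CH:5]=[C:4](Cl)[C@H:8](c2ccccc2)[O:3]1>>O=[C:6]=[O:3].Cl/[C:4]([CH:5]=[CH2:1])=[CH:8]/c1ccccc1`

`O=[C:6]1[CH2:1][CH:5]=[C:4](C(F)(F)F)[C@H:8](c2ccccc2)[O:3]1>>O=[C:6]=[O:3].FC(F)(F)/[C:4]([CH:5]=[CH2:1])=[CH:8]/c1ccccc1`

One class holds both reactions shown: taken from left to right as drawn, either one is a retro-hetero-Diels-Alder loss of carbon dioxide from a 3,6-dihydro-2-pyranone to a diene.

The chloro member and the trifluoromethyl member share one frame: each left-hand side is a single molecule, a six-membered pyranone ring that bears a phenyl group. Around that ring stand C6, the carbonyl carbon with its exocyclic oxygen; the methylene carbon C1; C5 and C4, joined by the ring's double bond; C8, which carries the phenyl group and one hydrogen; and the ring oxygen O3, bonded back to C6. Each right-hand side is two molecules: carbon dioxide, built from C6, O3 and the carbonyl oxygen, and an open-chain diene whose carbon chain runs C1, C5, C4, C8 and ends in the phenyl group on C8.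

Two ring bonds are gone on the right: C1-C6 and C8-O3 break. C1-C5 rises to a double bond, C4-C8 rises to a double bond, and C5-C4 drops to a single bond. O3-C6 also rises to a double bond, giving C6 two double bonds to oxygen.

The one group that is changed is the substituent on C4: a chlorine atom in the chloro member, a trifluoromethyl group, bonded through its carbon, in the trifluoromethyl member. On the left-hand side it sits on a carbon of the ring double bond, itself an atom whose bonds change, next to C8, which loses its bond to O3, and two bonds from C1. On the right-hand side it sits on the same atom, C4, an inner carbon of the diene between C5 and C8.

The structures of reactants and products were optimised once, at B3LYP-D3(BJ)/def2-SVP, and both levels use them; right-hand side less left-hand side, taken between the separate, relaxed molecules of the two sides: that is either member's reaction energy; neither the kind of energy nor the medium changes: each number is an electronic reaction energy in the gas phase; which member has the lower, that is the more negative, reaction energy is said only for differences above 1.0 kcal/mol.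

The reaction energies at B3LYP/def2-SVP are -6.3 kcal/mol (the chloro member) and -4.8 kcal/mol (the trifluoromethyl member): the chloro member is lower in reaction energy by 1.5 kcal/mol.

At B3LYP-D3(BJ)/def2-SVP, -0.1 kcal/mol is computed as the reaction energy of the chloro member, 1.3 kcal/mol as that of the trifluoromethyl member; the difference comes to 1.4 kcal/mol, and the lower value belongs to the chloro member.

The difference, the trifluoromethyl member's reaction energy less the chloro member's, is what a formal exchange would cost or give: the trifluoromethyl member's reaction forwards together with the chloro member's backwards.

Between B3LYP/def2-SVP and B3LYP-D3(BJ)/def2-SVP the shifts in reaction energy are +6.2 kcal/mol for the chloro member, +6.1 kcal/mol for the trifluoromethyl member; that takes the difference from +1.5 kcal/mol to +1.4 kcal/mol: a change of 0.1 kcal/mol.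

For 387 pairs from 306 reactions of the class, a reaction energy shifts by 4.5 kcal/mol in the median, a difference by 0.4 kcal/mol (sizes only); eight in ten differences change by 0.9 kcal/mol at most; a lower member is named at B3LYP/def2-SVP in 276 pairs; at B3LYP-D3(BJ)/def2-SVP that member stays lower in 258, gives way in none, and the call is too close in 18; this pair is part of that count.

On a further pair from this class, the difference at B3LYP-D3(BJ)/def2-SVP can be put equal to the one at B3LYP/def2-SVP, a rule that is off by 0.9 kcal/mol or less eight times out of ten; of the 276 ranked pairs the ranking survives in 258; single reaction energies are shifted at least twice as much, 4.5 kcal/mol against 0.4 kcal/mol in the median; agreement between the two settings is counted; the accuracy of either level is a separate matter.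

In this pair the difference changes by 0.1 kcal/mol, within the rule's 0.9 kcal/mol; and the chloro member keeps the lower reaction energy from B3LYP/def2-SVP to B3LYP-D3(BJ)/def2-SVP.

How often such an estimate holds was counted on some computed cases of the class; for further cases it may hold less often.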